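`C/[CH:7]=[C:6](N)\[CH:2]=[C:8](/N)O`

Four bonds have to be made or altered: C8-C7, C8-C2, C6-C2 and C6-C7, in the step `C/[CH:7]=[C:6](N)\[CH:2]=[C:8](/N)O>>C[CH:7]1[C:8](N)(O)[CH:2]=[C:6]1N`. A carbon-carbon bond forms, a carbon-carbon single bond becomes a double bond and two carbon-carbon double bonds become single bonds: this step and the other members of its class, steps that start from one molecule, taken from a public data set and computed anew, share this pattern of bonds. The class takes in which changing bonds share an atom and leaves out all else in a structure; in size the members go up to 10 non-hydrogen atoms.

What is the starting molecule? It is an open chain of four carbons, running C7, C6, C2, C8, with a double bond between C7 and C6, a single bond between C6 and C2, and a double bond between C2 and C8. C7 carries a methyl group and one hydrogen. C6 carries an amino group, and C2 one hydrogen. C8, at the other end of the chain, carries an amino group and a hydroxyl group.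

What happens to the bonds of that chain? C8-C7 forms and joins the two ends. C8-C2 drops to a single bond, C6-C7 drops to a single bond, and C6-C2 rises to a double bond.

What is new in the product? It holds a four-membered carbon ring, closed by the new bond, with its one double bond between C6 and C2. C8 now bears its amino and hydroxyl groups on a ring carbon with no double bond, and C7 bears its methyl group and hydrogen in the same way.

Geometries from B3LYP-D3(BJ)/def2-SVP; on them electronic energies in the gas phase, barriers from the minimum at the reactant end of the path.

This step's barrier reads 44.1 kcal/mol at M06-2X/def2-TZVP and 42.2 kcal/mol at ωB97M-V/def2-TZVP, a move by -1.9 kcal/mol. In its class, 388 steps computed alike, the same change comes to -1.5 kcal/mol in the median and to between -1.9 kcal/mol and -1.1 kcal/mol in eight of ten: this step lies at the lower edge of that span. For a next step of this class computed alike, add the class's median to its barrier at M06-2X/def2-TZVP and allow 0.4 kcal/mol either way for the barrier at ωB97M-V/def2-TZVP: in the class itself that held for eight of ten or more of the steps. Left as it stands, this step's 44.1 kcal/mol at M06-2X/def2-TZVP lies 1.9 kcal/mol from its barrier at ωB97M-V/def2-TZVP; with the median added the sum reads 42.6 kcal/mol and misses by 0.4 kcal/mol: within the allowance. This step is one of the 388 steps counted.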